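Let us put the reactant on the board as it stands at the reactant end of the path, with every bond still as drawn: `C=[C:2]1C[CH:9]1[C:3](N)=[O:6]`. We have a three-membered carbon ring. One of its corners, C2, carries a methylene group outside the ring. A second corner, C9, carries the amide group, whose carbonyl carbon is C3 and whose oxygen is O6. The third corner is a plain methylene unit, and it takes no part in what we are about to follow.

Now the product next to it: `C=[C:2]1C[CH:9]=[C:3](N)[O:6]1`. Here O6 is a ring member, bonded to C2, and the ring has five atoms. So we can read the bookkeeping straight from the two drawings. C2-O6 forms. C2-C9 breaks. C3-C9 rises to a double bond, and C3-O6 drops to a single bond. The reacting atoms C2, C9, C3 and O6 make a ring of four atoms at the transition state.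

What do we want to know? How high is the barrier? Where on the path does the transition state lie? And do the carbon-carbon bond of the small ring and the new carbon-oxygen bond change at one pace, or one after the other?

Two conventions go on the side of the board, and then we walk. For the electronic bookkeeping, the bond orders are of Wiberg's kind, in the IAO basis and the charges are IAO charges. For the energies, unless something else is named, an energy here is an electronic energy at B3LYP-D3(BJ)/def2-SVP in the gas phase, and a barrier is counted from the minimum at the reactant end of the path.

We watch two distances on the way: the one between C2 and C9, and the one between C2 and O6. At our opening stop, the calculation finds that at 26% of the stretch of the path in which the bonds change the electronic energy at B3LYP-D3(BJ)/def2-SVP in the gas phase is 47.3 kcal/mol above the minimum at the reactant end of the path, with C2-O6 at 2.26 Å (bond order 0.09), C2-C9 at 1.91 Å (0.68).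

Next we look for the top of the profile, still with these two distances in view. In the calculation, the transition state comes at 45% of the stretch of the path in which the bonds change. The climb to that point comes out as a barrier of 55.6 kcal/mol in electronic energy above the minimum at the reactant end of the path at B3LYP-D3(BJ)/def2-SVP in the gas phase. A single-point energy on the same geometries yields a barrier of 56.8 kcal/mol in electronic energy above the minimum at the reactant end of the path at ωB97M-V/def2-TZVP//B3LYP-D3(BJ)/def2-SVP in the gas phase.

That leaves the question of sequence, which we put to the two bonds at C2. Computed over the whole stretch, along the path C2-O6 lags behind C2-C9.

Finally we go to the far end of the stretch and look at the same pair of atoms around C2 once more, now with the five-membered ring of the product in mind: at 100% of the stretch of the path in which the bonds change the electronic energy at B3LYP-D3(BJ)/def2-SVP in the gas phase is 11.0 kcal/mol above the minimum at the reactant end of the path, with C2-O6 at 1.48 Å (bond order 0.92), C2-C9 at 2.23 Å (0.01).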